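Across nine aryl trifluoromethyl ketones reduced by ammonia borane, which other quantity changes from member to member along with the barrier?

The answer starts from the drawn structures. All nine members share one reaction, written here for the 4-methylphenyl member: `[BH3-:7][NH3+:1].Cc1ccc([C:8](C(F)(F)F)=[O:9])cc1>>[BH2:7][NH2:1].Cc1ccc([C@@H:8](C(F)(F)F)[OH:9])cc1`. Ammonia borane `[BH3-:7][NH3+:1]` gives up two hydrogens, H1 from nitrogen and H7 from boron, to the carbonyl group of the ketone, here `Cc1ccc([C:8](=[O:9])C(F)(F)F)cc1`. What remains of it is `[BH2:7][NH2:1]`, beside the alcohol `Cc1ccc([C@H:8]([OH:9])C(F)(F)F)cc1`. H1-O9 and H7-C8 form, H1-N1 and B7-H7 break, and C8-O9 drops to a single bond. The labels mean the same atoms in every member. Ammonia borane is drawn with a formal plus charge on nitrogen and a formal minus charge on boron, and its product is drawn with neither. C8 ends with four different groups: hydrogen, the oxygen O9, the trifluoromethyl group and the aryl ring.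

What differs is that aryl ring, bonded directly to C8, while the trifluoromethyl group and ammonia borane stay the same throughout. The members group by the place of the ring substituent. Four of them carry one substituent three ring bonds away from the carbon that bears C8: the 4-methylphenyl, 4-(trifluoromethyl)phenyl, 4-cyanophenyl and 4-bromophenyl members. The 3-methoxyphenyl and 3-cyanophenyl members, `COc1cccc(C(=O)C(F)(F)F)c1` and `N#Cc1cccc(C(=O)C(F)(F)F)c1`, carry theirs two ring bonds away. In the 2-methoxyphenyl and 2-chlorophenyl members, `COc1ccccc1C(=O)C(F)(F)F` and `O=C(c1ccccc1Cl)C(F)(F)F`, the substituent stands one ring bond away. The pentafluorophenyl member `O=C(c1c(F)c(F)c(F)c(F)c1F)C(F)(F)F` has fluorine on all five remaining ring carbons. Read by the kind of group instead, the methoxy group appears twice and the cyano group twice, which gives two pairs that differ only in place: the 2-methoxyphenyl and 3-methoxyphenyl members, and the 3-cyanophenyl and 4-cyanophenyl members.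

The first quantity to ask about is the reaction energy of the step. For all the energies that come, the level is ωB97M-V/def2-TZVP//B3LYP-D3(BJ)/def2-SVP in the gas phase and the energies are given in electronic energy, unless something else is named; a barrier is counted from the separated molecules. Between the two sides the calculation gives a reaction energy of -26.0 kcal/mol in electronic energy between the separate, relaxed molecules of the two sides at ωB97M-V/def2-TZVP//B3LYP-D3(BJ)/def2-SVP in the gas phase for the 4-methylphenyl member, beside a reaction energy of -28.2 kcal/mol in electronic energy between the separate, relaxed molecules of the two sides at ωB97M-V/def2-TZVP//B3LYP-D3(BJ)/def2-SVP in the gas phase for the 4-(trifluoromethyl)phenyl member. The two places of the methoxy group come with a reaction energy of -30.4 kcal/mol in electronic energy between the separate, relaxed molecules of the two sides at ωB97M-V/def2-TZVP//B3LYP-D3(BJ)/def2-SVP in the gas phase for the 2-methoxyphenyl member and a reaction energy of -26.6 kcal/mol in electronic energy between the separate, relaxed molecules of the two sides at ωB97M-V/def2-TZVP//B3LYP-D3(BJ)/def2-SVP in the gas phase for the 3-methoxyphenyl member. With a cyano group or a chlorine on the ring, the step has a reaction energy of -28.6 kcal/mol in electronic energy between the separate, relaxed molecules of the two sides at ωB97M-V/def2-TZVP//B3LYP-D3(BJ)/def2-SVP in the gas phase for the 4-cyanophenyl member and a reaction energy of -32.1 kcal/mol in electronic energy between the separate, relaxed molecules of the two sides at ωB97M-V/def2-TZVP//B3LYP-D3(BJ)/def2-SVP in the gas phase for the 2-chlorophenyl member. The next two ketones, with a cyano group and a bromine, show a reaction energy of -28.5 kcal/mol in electronic energy between the separate, relaxed molecules of the two sides at ωB97M-V/def2-TZVP//B3LYP-D3(BJ)/def2-SVP in the gas phase for the 3-cyanophenyl member and a reaction energy of -27.1 kcal/mol in electronic energy between the separate, relaxed molecules of the two sides at ωB97M-V/def2-TZVP//B3LYP-D3(BJ)/def2-SVP in the gas phase for the 4-bromophenyl member. The ring with five fluorines brings a reaction energy of -33.9 kcal/mol in electronic energy between the separate, relaxed molecules of the two sides at ωB97M-V/def2-TZVP//B3LYP-D3(BJ)/def2-SVP in the gas phase for the pentafluorophenyl member.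

Does the barrier move with these values? Across the series the barrier in electronic energy above the separated molecules at ωB97M-V/def2-TZVP//B3LYP-D3(BJ)/def2-SVP in the gas phase goes up as the reaction energy in electronic energy between the separate, relaxed molecules of the two sides at ωB97M-V/def2-TZVP//B3LYP-D3(BJ)/def2-SVP in the gas phase goes up. In numbers, a line through the 9 members gives the barrier in electronic energy above the separated molecules at ωB97M-V/def2-TZVP//B3LYP-D3(BJ)/def2-SVP in the gas phase a slope of 0.5 kcal/mol per kcal/mol against the reaction energy in electronic energy between the separate, relaxed molecules of the two sides at ωB97M-V/def2-TZVP//B3LYP-D3(BJ)/def2-SVP in the gas phase, with r squared 0.87 and a scatter of 0.5 kcal/mol. As a test of the line, a line against the reaction energy in electronic energy between the separate, relaxed molecules of the two sides at ωB97M-V/def2-TZVP//B3LYP-D3(BJ)/def2-SVP in the gas phase that was fitted without the pentafluorophenyl member puts the barrier in electronic energy above the separated molecules at ωB97M-V/def2-TZVP//B3LYP-D3(BJ)/def2-SVP in the gas phase of that member at -1.6 kcal/mol, which came out 0.4 kcal/mol too low.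

Now the barriers themselves. For two of the members with the substituent three ring bonds away, the barrier in electronic energy above the separated molecules at ωB97M-V/def2-TZVP//B3LYP-D3(BJ)/def2-SVP in the gas phase for the 4-(trifluoromethyl)phenyl member, 1.1 kcal/mol, is lower than that for the 4-methylphenyl member, 3.2 kcal/mol. For the methoxy pair, the barrier in electronic energy above the separated molecules at ωB97M-V/def2-TZVP//B3LYP-D3(BJ)/def2-SVP in the gas phase for the 2-methoxyphenyl member, 1.0 kcal/mol, is lower than that for the 3-methoxyphenyl member, 2.9 kcal/mol. Setting a cyano group beside a bromine, the barrier in electronic energy above the separated molecules at ωB97M-V/def2-TZVP//B3LYP-D3(BJ)/def2-SVP in the gas phase for the 4-bromophenyl member, 1.9 kcal/mol, is higher than that for the 3-cyanophenyl member, 0.7 kcal/mol. The ketone with the cyano group three ring bonds away has a 0.7 kcal/mol barrier in electronic energy above the separated molecules at ωB97M-V/def2-TZVP//B3LYP-D3(BJ)/def2-SVP in the gas phase for the 4-cyanophenyl member. For the two ketones still open, the lowest barriers in electronic energy above the separated molecules at ωB97M-V/def2-TZVP//B3LYP-D3(BJ)/def2-SVP in the gas phase in the series are about the same: -1.2 kcal/mol for the pentafluorophenyl member and -0.4 kcal/mol for the 2-chlorophenyl member. The spread of all nine comes to a range of 4.4 kcal/mol between the lowest and the highest value of the barrier in electronic energy above the separated molecules at ωB97M-V/def2-TZVP//B3LYP-D3(BJ)/def2-SVP in the gas phase in the series.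

The transition state itself needs one convention: by bond order is meant the Wiberg bond order in the IAO basis, by charge the IAO charge, at B3LYP-D3(BJ)/def2-SVP. How far have the four bonds come there? The transition state is early in all nine members. Two members give the scale: the four forming and breaking bonds have made 35% of their change in bond order on average at the transition state of the 4-methylphenyl member, and the four forming and breaking bonds have made 30% of their change in bond order on average at the transition state of the 2-methoxyphenyl member. Which bonds stand apart inside a single member? At the transition state of the 4-methylphenyl member, B7-H7 is further along than H1-N1, and at the transition state of the 4-methylphenyl member, H1-O9 and H1-N1 are about equally far along. On the side of H7, at the transition state of the 4-(trifluoromethyl)phenyl member, H1-O9 is less advanced than H7-C8. For the ring with five fluorines, at the transition state of the pentafluorophenyl member, B7-H7 is further along than H1-N1. How evenly do the four bonds change? The calculation finds a synchronicity of 0.85 at the transition state of the 2-chlorophenyl member, beside a synchronicity of 0.83 at the transition state of the 4-methylphenyl member.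

Does the reaction energy go along with the barrier here, member against member?

Among the nine members, in every pair that differs clearly in both, the lower barrier in electronic energy above the separated molecules at ωB97M-V/def2-TZVP//B3LYP-D3(BJ)/def2-SVP in the gas phase goes with the lower reaction energy between the separate, relaxed molecules of the two sides.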